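Bonds made and broken, that is my start, and I read them off this drawing: `CO[C:3](=[CH2:4])/[CH:5]=[C:2](/C(F)(F)F)[CH3:9]>>CO/[C:3]([CH3:4])=[CH:5]/[C:2](C(F)(F)F)=[CH2:9]`. H9-C9 breaks. H9-C4 forms. C9-C2 rises to a double bond. C5-C3 rises to a double bond. C2-C5 drops to a single bond. C3-C4 drops to a single bond. I check the atoms along the chain. C2 carries the trifluoromethyl group and C9. C3 carries the methoxy group and C4. C5 links C2 and C3. H9 starts on C9 and ends on C4. Both groups stay where they are.

The step drawn here, read from left to right, is a [1,5]-sigmatropic hydrogen shift.

Now my questions. How high is the climb to the saddle point? From which zero do I count it? Does the number move with the level? Does it move with the medium? And where does the step end?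

I fix the convention now: the setting, unless another is named: electronic energy, ωB97M-V/def2-TZVP//B3LYP-D3(BJ)/def2-SVP, the gas phase, with a barrier measured from the reactant at its lowest located minimum. The calculation gives a barrier of 39.9 kcal/mol at ωB97M-V/def2-TZVP//B3LYP-D3(BJ)/def2-SVP in the gas phase, in electronic energy, above the reactant at its lowest located minimum.

I move the zero to the minimum at the reactant end of the path, a starting point of its own. The same saddle point has a barrier of 36.1 kcal/mol at ωB97M-V/def2-TZVP//B3LYP-D3(BJ)/def2-SVP in the gas phase, in electronic energy, above the minimum at the reactant end of the path.

Next I keep the geometries and change the level. On the geometries optimised at B3LYP-D3(BJ)/def2-SVP, the saddle point's and those of the minima on both sides, the barrier in electronic energy above the reactant at its lowest located minimum in the gas phase comes to 36.6 kcal/mol at B3LYP-D3(BJ)/def2-SVP, 40.0 kcal/mol at M06-2X/6-311+G(d,p), 39.8 kcal/mol at M06-2X/6-31G(d), 35.3 kcal/mol at PBE0-D3(BJ)/def2-TZVP and 39.9 kcal/mol at ωB97M-V/def2-TZVP.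

I take the shifts one at a time. For the first comparison, going from B3LYP-D3(BJ)/def2-SVP to M06-2X/6-311+G(d,p)//B3LYP-D3(BJ)/def2-SVP, in electronic energy in the gas phase, raises the barrier, counted from the reactant at its lowest located minimum, by 3.4 kcal/mol. For the second, going from B3LYP-D3(BJ)/def2-SVP to M06-2X/6-31G(d)//B3LYP-D3(BJ)/def2-SVP, in electronic energy in the gas phase, raises the barrier, counted from the reactant at its lowest located minimum, by 3.2 kcal/mol. For the third, going from B3LYP-D3(BJ)/def2-SVP to PBE0-D3(BJ)/def2-TZVP//B3LYP-D3(BJ)/def2-SVP, in electronic energy in the gas phase, lowers the barrier, counted from the reactant at its lowest located minimum, by 1.3 kcal/mol.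

Does a surrounding continuum move the barrier? I try two media, each in two models. In the first medium, the barrier, counted from the reactant at its lowest located minimum, moves by 0.5 kcal/mol on the way from the gas phase into a conductor-like polarizable continuum model of acetonitrile, at B3LYP-D3(BJ)/def2-SVP, in electronic energy: the two values count as about the same. With its second model, the barrier, counted from the reactant at its lowest located minimum, moves by 0.7 kcal/mol on the way from the gas phase into the SMD (solvation model based on density) continuum model of acetonitrile, at B3LYP-D3(BJ)/def2-SVP, in electronic energy: the two values count as about the same. I turn to the other medium. Here, the barrier, counted from the reactant at its lowest located minimum, moves by 0.3 kcal/mol on the way from the gas phase into a conductor-like polarizable continuum model of toluene, at B3LYP-D3(BJ)/def2-SVP, in electronic energy: the two values count as about the same. With its second model, the barrier, counted from the reactant at its lowest located minimum, moves by 0.4 kcal/mol on the way from the gas phase into the SMD (solvation model based on density) continuum model of toluene, at B3LYP-D3(BJ)/def2-SVP, in electronic energy: the two values count as about the same.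

That leaves the end of the step, with the former H9 on C4.

The step has a -4.0 kcal/mol reaction energy at ωB97M-V/def2-TZVP//B3LYP-D3(BJ)/def2-SVP in the gas phase, in electronic energy, between the minima at the two ends of the path. The path shows a -4.4 kcal/mol reaction energy at B3LYP-D3(BJ)/def2-SVP in the gas phase, in electronic energy, between the minima at the two ends of the path.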